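`C/[CH:3]=[C:5](/C)N.[H]/N=[CH:8]/[NH:1]C`

The bonds to be made and broken, C8-C3, N1-C5 and N1-C8, are named by the atom labels of the reaction `C/[CH:3]=[C:5](/C)N.[H]/N=[CH:8]/[NH:1]C>>[H]/N=[CH:8]/[CH:3](C)[C:5](C)(N)[NH:1]C`. A carbon-carbon bond forms, a carbon-nitrogen bond forms, a carbon-nitrogen bond breaks and a carbon-carbon double bond becomes a single bond: this pattern the step shares with the other members of its class, steps that start from two molecules, all from a public data set, all recomputed at one level. Of a structure only the changing bonds, and which of them have an atom in common, decide on membership; 10 non-hydrogen atoms is the largest member's size.

One molecule is an enamine, and its double bond joins C3 to C5. C3 bears a methyl group and a hydrogen; C5 bears a methyl group and an amino group. The other molecule is an amidine. Its carbon, C8, bears a hydrogen, a doubly bonded imine nitrogen with a hydrogen of its own, and N1, which bears a methyl group and a hydrogen. C8-C3 forms between the amidine carbon and the enamine carbon that bears a hydrogen. N1-C5 forms between the methylamino nitrogen and the enamine carbon that bears the amino group. N1-C8 breaks, which parts the methylamino nitrogen from the amidine carbon. C5-C3 drops to a single bond. At the saddle point the reacting atoms C3, C5, N1 and C8 form a ring of four atoms. In the product, C8 bears the imine nitrogen, a hydrogen and C3 through its new bond. C3 bears C8, C5, a methyl group and a hydrogen. C5 now bears C3, a methyl group, the amino group and N1 through its new bond, and N1 bears C5, a methyl group and a hydrogen.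

The two barriers are taken from the separated molecules; one level serves throughout, B3LYP-D3(BJ)/def2-SVP, for geometries and harmonic frequencies too; free energies are for ideal gases at 1 atm each, 298.15 K; in this class two molecules meet at the saddle point. The Gibbs free energy of activation is the electronic barrier plus the changes in zero-point energy and thermal enthalpy, plus the entropy term, which is minus the temperature times the change in entropy. A correction of +15.3 kcal/mol leads from this step's barrier of 47.2 kcal/mol in electronic energy to 62.5 kcal/mol in free energy. Taken alone the entropy term amounts to +15.6 kcal/mol; joining two freely moving molecules into one unit at the saddle point trades translation and rotation for vibration. 210 of this class's steps give a median correction of +14.1 kcal/mol; their middle four fifths span +12.6 kcal/mol to +15.5 kcal/mol; the step told here lies inside that range. An estimate for a further step of the class: its electronic barrier and 14.1 kcal/mol on top, give or take 1.5 kcal/mol; at least four counted steps in five bear that out. Tried on this step: 47.2 kcal/mol and 14.1 kcal/mol add up to 61.3 kcal/mol; the calculation gives 62.5 kcal/mol: 1.2 kcal/mol off, inside the margin.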